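`O=[c:3]1[o:8][c:7](-c2ccc(Oc3ccccc3)s2)[n:1][s:9]1`

The ring carbon C7 carries a thiophene and the ring carbon C3 carries a carbonyl oxygen, as the drawing of the reaction shows: `O=[c:3]1[o:8][c:7](-c2ccc(Oc3ccccc3)s2)[n:1][s:9]1>>O=[C:3]=[O:8].c1ccc(Oc2ccc([C:7]#[N+:1][S-:9])s2)cc1`. The step drawn here, read from left to right, is a loss of carbon dioxide from a 1,3,4-oxathiazol-2-one to a nitrile sulfide.

Walk round the starting material as drawn. The heterocycle is a five-membered ring, and it runs C3, O8, C7, N1, S9 and back to C3. C3 is the carbonyl carbon, with O8 on one side and S9 on the other, so it holds one oxygen and one sulfur in the ring and the carbonyl oxygen outside it. C7 stands between O8 and N1, and its third neighbour is the thiophene. N1 has C7 and S9 as its two neighbours. No hydrogen stands on any of the five ring atoms, and the ring bears no formal charge as drawn.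

The thiophene is joined to C7 through the carbon beside its own sulfur. The carbon on the other side of that sulfur bears an oxygen, and that oxygen links to a plain phenyl ring, which makes a diaryl ether at the other end of the molecule. The thiophene, the ether oxygen and the phenyl ring are drawn the same on both sides of the arrow.

Two bonds break, C7-O8 and S9-C3, and one molecule gives two. C3 leaves with O8 and the carbonyl oxygen as carbon dioxide, and C3-O8 rises to a double bond. The other product has no oxathiazolone ring left, just an open chain of C7, N1 and S9 on the thiophene. C7-N1 is drawn there as a triple bond, N1 bears a formal positive charge, and S9, still attached to N1, ends the chain with a formal negative charge.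

Both barriers count from the reactant at its lowest located minimum, at B3LYP-D3(BJ)/def2-SVP, with geometries and harmonic frequencies of that level, as an ideal gas at 298.15 K and 1 atm; in this class one molecule passes through the saddle point. A Gibbs free energy of activation adds to the electronic barrier the changes in zero-point energy, thermal enthalpy and, times minus the temperature, entropy. This reaction's barrier: 33.4 kcal/mol in electronic energy, 30.0 kcal/mol in free energy; the correction is -3.4 kcal/mol. By itself the entropy term is -1.8 kcal/mol: on one molecule's way to the saddle point, translation and nearly all rotation stay as they were. 197 reactions counted for the class: a median correction of -3.4 kcal/mol, four in five between -4.0 kcal/mol and -2.9 kcal/mol; here it lies inside that range. What to try on a further reaction of the class: take off 3.4 kcal/mol, allow a margin of 0.6 kcal/mol; at least four cases in five stayed inside that. For this reaction the median correction gives 30.0 kcal/mol, the computed barrier 30.0 kcal/mol: a gap of 0.0 kcal/mol, inside the margin.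

How often such an estimate holds was counted on some computed cases of the class; for further cases it may hold less often.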